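The forecaster thought of one thing on seeing the structures: how would the left side differ from the right? Here is the step as drawn, to keep in front of me: `CCO[B:7](OCC)[C@@H:9]1[CH:6]=[CH:1][CH:3]=[CH:8]1>>CCO[B:7](OCC)[C@H:6]1[CH:9]=[CH:8][CH:3]=[CH:1]1`. Reading it off: each side has a five-membered ring with two carbon-carbon double bonds and one saturated ring carbon, and that saturated carbon carries the boron with its two ethoxy groups. On the left the boron sits on C9, and the double bonds are C6-C1 and C3-C8. On the right the boron sits on C6, the neighbour of C9 in the ring. B7-C6 forms and B7-C9 breaks. C9-C8 and C1-C3 rise to double bonds, and C6-C1 and C3-C8 drop to single bonds.

As drawn, from left to right, this step is a [1,5]-sigmatropic shift of a boryl group around a cyclopentadiene ring.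

The molecules on the two sides of this step are the same, though atoms have changed places: the step is degenerate.

Now the forecast, kept short. The forecaster reasoned that relabeling alone related the two sides. It concluded that the saddle point had to be symmetric with respect to C6 and C9. The forecaster inferred that the position between reactant and product would be central.

For the barrier, the forecaster pictured the boron bridging C6 and C9 across the edge of the ring. It thought the empty orbital on boron would accept electron density from the pi system of the ring. The forecaster argued that the partly intact carbon-boron bond would spare the shift the high cost that a migrating hydrogen or alkyl group would pay. The two ethoxy groups were expected to push their oxygen lone pairs into that same empty orbital and soften it as an acceptor. That should raise the barrier somewhat, though it should not make the shift slow. The forecaster judged that these two thoughts together were enough to name a figure.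

For the geometry, the forecaster assumed an ordinary boron-carbon single bond as its yardstick. Each contact in the bridged, three-centre saddle point should be stretched but still clearly bonding. The forecaster reasoned that the forming and the breaking distance would be equal to each other, and it named one value for both.

Now the calculation. What follows is electronic energy at ωB97M-V/def2-TZVP on geometries from B3LYP-D3(BJ)/def2-SVP in the gas phase wherever nothing else is named, with each barrier counted from the reactant at its lowest located minimum. The energy balance of the step is a reaction energy of 0.0 kcal/mol in electronic energy between the separate, relaxed molecules of the two sides at ωB97M-V/def2-TZVP//B3LYP-D3(BJ)/def2-SVP in the gas phase. As for the route, the path has a single stage.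

How high is the climb? The step carries a 15.7 kcal/mol barrier in electronic energy above the reactant at its lowest located minimum at ωB97M-V/def2-TZVP//B3LYP-D3(BJ)/def2-SVP in the gas phase. The blind forecast of 14.0 kcal/mol for the barrier in electronic energy above the reactant at its lowest located minimum at ωB97M-V/def2-TZVP//B3LYP-D3(BJ)/def2-SVP in the gas phase lies 1.7 kcal/mol under the calculated value and counts as a hit.

How long are the two boron-carbon contacts at the top? The path begins with B7-C9 measuring 1.60 Å at the reactant end of the path. The optimised structure has B7-C9 measuring 1.82 Å at the transition state. The forecast of 1.92 Å for B7-C9 is 0.10 Å longer than the calculated value and counts as a hit. For the other contact the same structure has B7-C6 measuring 1.80 Å. The forecast of 1.92 Å for B7-C6 is 0.12 Å longer than the calculated value and counts as a hit. B7-C6 at the transition state, 1.80 Å, and B7-C9, 1.82 Å, are about the same. The path closes with B7-C6 measuring 1.60 Å at the product end of the path.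

Next, the electrons. Bond orders are Wiberg bond orders in the IAO basis and charges are IAO charges, at B3LYP-D3(BJ)/def2-SVP. On the boron the calculation has B7 with a charge of 0.49 e at the reactant end of the path, beside B7 with a charge of 0.49 e at the transition state. Next stands C9 with a charge of -0.27 e at the reactant end of the path, beside C9 with a charge of -0.21 e at the transition state. The third pair is C6 with a charge of -0.15 e at the reactant end of the path, beside C6 with a charge of -0.21 e at the transition state.

The bonds to boron come to a B7-C6 bond order of 0.50 and a B7-C9 bond order of 0.47. In the ring I note a C9-C8 bond order of 1.32 and a C1-C3 bond order of 1.46. The other pair in the ring shows a C6-C1 bond order of 1.30 and a C3-C8 bond order of 1.44.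

How far has each bond come? B7-C6 has made 55% of its change in bond order, and B7-C9 has made 49% of its change in bond order. On average the two forming and breaking bonds stand at 52% of their change in bond order, and the calculation has a synchronicity of 0.95 at the transition state. On the position of the saddle point along the path, the blind forecast that the transition state would be central holds: the saddle point is central.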